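`c1ccc([C:7](COC/[CH:5]=[CH:8]/[CH:4]=[CH2:6])=[CH2:3])nc1`

A: In the reactant, C7 carries a pyridine ring and a chain through an ether oxygen that ends at C5. C3 and C6 are terminal methylene ends, with C8 and C4 lying between C5 and C6. The step as drawn is `c1ccc([C:7](COC/[CH:5]=[CH:8]/[CH:4]=[CH2:6])=[CH2:3])nc1>>c1ccc([C@@:7]23COC[C@H:5]2[CH:8]=[CH:4][CH2:6][CH2:3]3)nc1`.

B: Which rings does the drawing close?

A: The drawn product has a five-membered ring holding the oxygen, fused to a new six-membered ring.

B: What kind of step is it?

A: As drawn, from left to right, this step is an intramolecular Diels-Alder reaction.

B: Which bonds change?

A: C6-C3 and C5-C7 form. C4-C8 rises to a double bond, while C6-C4, C8-C5 and C3-C7 each drop to a single bond.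

B: What would a forecaster make of this from the structures alone?

A: The forecaster reasoned that neither partner carried strong activation, but it reasoned that the tether would bring the ends within reach. It expected a barrier typical of an unactivated but tethered pair.

B: And between the two new bonds?

A: The forecaster expected C6-C3 to change before C5-C7, because C6-C3 would join two terminal methylene carbons while C5-C7 would build a quaternary carbon at C7.

B: How uneven would that be?

A: The forecaster judged that the unevenness should stay moderate, and that the path should run in one stage through one transition state. The forecaster thought that unactivated partners would put the transition state near the middle of the path.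

B: Then to the calculation. Which energies and bond orders are we reading?

A: What follows is electronic energy at B3LYP-D3(BJ)/def2-SVP in the gas phase wherever nothing else is named, with each barrier counted from the minimum at the reactant end of the path. Bond orders are Wiberg bond orders in the IAO basis and charges are IAO charges.

B: How far apart are C6 and C3, and C5 and C7, low on the climb?

A: 4% into the stretch of the path in which the bonds change, the electronic energy at B3LYP-D3(BJ)/def2-SVP in the gas phase stands at 8.6 kcal/mol above the minimum at the reactant end of the path; C6-C3 is 2.78 Å long (bond order 0.07), C5-C7 is 2.65 Å long (0.05).

B: Where does the transition state lie?

A: The transition state lies at 45% of the stretch of the path in which the bonds change. The blind forecast that the transition state would be central does not hold: judged by how far the bond changes have come, the transition state is early.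

B: How high does it stand?

A: The calculation gives a 16.5 kcal/mol barrier in electronic energy above the minimum at the reactant end of the path at B3LYP-D3(BJ)/def2-SVP in the gas phase, and beside it stands a 21.4 kcal/mol barrier in electronic energy above the minimum at the reactant end of the path at ωB97M-V/def2-TZVP//B3LYP-D3(BJ)/def2-SVP in the gas phase. The blind forecast of 24.0 kcal/mol for the barrier in electronic energy above the minimum at the reactant end of the path at B3LYP-D3(BJ)/def2-SVP in the gas phase was 7.5 kcal/mol too high.

B: Do C6-C3 and C5-C7 change together or one after the other?

A: C6-C3 reaches half of its change at 51% of the stretch of the path in which the bonds change, and C5-C7 reaches half of its change at 62% of that stretch. The blind forecast that C6-C3 would change before C5-C7 along the path has these numbers leaning in its favour: they put C6-C3 ahead, though not by enough on every measure for a firm call.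

B: How many stages does the path have?

A: The forecast that the path would run in one stage holds: along the path the bonds change in one stage.

B: What do C6-C3 and C5-C7 show beyond the transition state?

A: 74% into the stretch of the path in which the bonds change, the electronic energy at B3LYP-D3(BJ)/def2-SVP in the gas phase stands at 2.2 kcal/mol above the minimum at the reactant end of the path; C6-C3 is 1.80 Å long (bond order 0.86), C5-C7 is 2.06 Å long (0.60). The point at 74% of that stretch is not the path's end: its energy stands 30.8 kcal/mol above the minimum at the product end of the path. The step has a -28.6 kcal/mol reaction energy in electronic energy between the minima at the two ends of the path at B3LYP-D3(BJ)/def2-SVP in the gas phase.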